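Let us look first at what sits around the sulfur. In `O=[S:10]1(=O)[CH2:9][CH:7]=[CH:8][CH:6]=[C:1](Cc2ccccc2)[CH2:3]1` S10 carries two oxygens and stands in a seven-membered ring between two methylene carbons, C3 and C9. Next to C3 stands C1, and C1 carries the benzyl group. Next to C9 stands C7, which bears a hydrogen. The ring also holds two drawn double bonds, one between C7 and C8, the other between C6 and C1. So the two sides of the sulfur differ as drawn.

We write the step out in full: `O=[S:10]1(=O)[CH2:9][CH:7]=[CH:8][CH:6]=[C:1](Cc2ccccc2)[CH2:3]1>>O=[S:10]=O.c1ccc(C[C:1](/[CH:6]=[CH:8]\[CH:7]=[CH2:9])=[CH2:3])cc1`. The step drawn here, read from left to right, is a cheletropic loss of sulfur dioxide from a 2,7-dihydrothiepine 1,1-dioxide to a hexa-1,3,5-triene whose middle double bond is cis along the chain. Reading the drawing, C9-S10 breaks, C3-S10 breaks, and sulfur dioxide leaves as a molecule of its own. C9-C7, C8-C6 and C1-C3 each rise to a double bond. C7-C8 and C6-C1 each drop to a single bond.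

What should we anticipate from the drawing alone? The forecaster reasoned that a flexible seven-membered ring should reach the geometry for leaving with ease, and it expected a barrier to match. The forecaster reasoned that radical or anionic character at C3 would spread onto the substituted alkene at C1. Loosening at C9 would feed the unsubstituted end of the diene. The forecaster concluded that C3-S10 should give way first, and that C9-S10 should lag. Both bonds should break in a single event, with one transition state and no intermediate. The transition state should stand central, roughly midway between the two ends.

Now we turn to the calculation. Energies are given in electronic energy at B3LYP-D3(BJ)/def2-SVP in the gas phase, unless something else is named, and a barrier is counted from the minimum at the reactant end of the path. For the bonds we track, by bond order is meant the Wiberg bond order in the IAO basis. We keep our eyes on C9-S10 and C3-S10 as we walk up the path. At 50% of the stretch of the path in which the bonds change the electronic energy at B3LYP-D3(BJ)/def2-SVP in the gas phase is 18.7 kcal/mol above the minimum at the reactant end of the path, with C9-S10 at 2.51 Å (bond order 0.23), C3-S10 at 2.06 Å (0.50).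

Where does the transition state lie? The transition state lies at 54% of the stretch of the path in which the bonds change. For this saddle the calculation offers a barrier of 37.0 kcal/mol in electronic energy above the minimum at the reactant end of the path at ωB97M-V/def2-TZVP//B3LYP-D3(BJ)/def2-SVP in the gas phase. The path itself has a barrier of 18.9 kcal/mol in electronic energy above the minimum at the reactant end of the path at B3LYP-D3(BJ)/def2-SVP in the gas phase. The blind forecast of 26.0 kcal/mol for the barrier in electronic energy above the minimum at the reactant end of the path at B3LYP-D3(BJ)/def2-SVP in the gas phase lies 7.1 kcal/mol over the calculated value. On the position of the saddle, the blind forecast that the transition state would be central holds: the two breaking bonds have made 59% of their change in bond order at the transition state, on average: by that measure (under 40% early, over 60% late) it is central; where it lies on the way, in per cent of the stretch, is another measure.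

Do C9-S10 and C3-S10 change together or one after the other? The blind forecast that C3-S10 would change before C9-S10 along the path does not hold: along the path C9-S10 changes before C3-S10. In numbers, C9-S10 reaches half of its change at 36% of the stretch of the path in which the bonds change, and C3-S10 reaches half of its change at 58% of that stretch.

And how many stages does the path have? The blind forecast that the path would run in one stage holds: the path has a single stage.

On the way down we stay with S10 and its two carbons, C3 and C9. At 74% of the stretch of the path in which the bonds change the electronic energy at B3LYP-D3(BJ)/def2-SVP in the gas phase is 16.9 kcal/mol above the minimum at the reactant end of the path, with C9-S10 at 2.73 Å (bond order 0.08), C3-S10 at 2.34 Å (0.25). The point at 74% of that stretch is not the path's end: its energy stands 6.0 kcal/mol above the minimum at the product end of the path. Then comes a reaction energy in electronic energy between the minima at the two ends of the path at B3LYP-D3(BJ)/def2-SVP in the gas phase that comes to 10.9 kcal/mol. With the geometries unchanged, a better level, ωB97M-V/def2-TZVP, gives this step a reaction energy of +23.2 kcal/mol.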